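`CO[C:3]1=[N:1][C@H:4](C2OCCO2)[CH2:6]1>>CO[C:3](/[N:1]=[CH:4]/C1OCCO1)=[CH2:6]`

`CO[C:3]1=[N:1][C@H:4](c2ccc(F)cc2)[CH2:6]1>>CO[C:3](/[N:1]=[CH:4]/c1ccc(F)cc1)=[CH2:6]`

Each of the two reactions drawn here, read from left to right, is a four-electron ring opening of a 1-azetine.

The single change between the two structures is the group on C4. The 1,3-dioxolan-2-yl member carries a five-membered ring of three carbons and two oxygens there, joined through the carbon that lies between the two oxygens. The 4-fluorophenyl member carries a benzene ring there, with fluorine on the carbon opposite the point of attachment.

The rest of the drawing is the same for both. The starting material is a four-membered ring made of N1, C3, C6 and C4, with a double bond joining C3 and N1. C3 carries a methoxy group, C6 is a plain methylene, and C4 carries one hydrogen beside the changed group.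

One bond breaks in each reaction: C6-C4 breaks, and the ring opens. No new bond forms between atoms that were apart. C6-C3 rises to a double bond, N1-C4 rises to a double bond, and C3-N1 drops to a single bond.

The changed group therefore sits directly on a reacting atom, C4. Each product is an open chain: a terminal methylene on a methoxy-bearing carbon, then nitrogen, then an imine carbon that holds one hydrogen and the group.

Each structure is the one optimised in the gas phase, with the solvent model added by a single-point calculation; the zero of both barriers is the reactant at its lowest located minimum; the barriers are given in electronic energy, all of them at B3LYP-D3(BJ)/def2-SVP; no lower barrier is named where the two lie within 1.0 kcal/mol.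

In the gas phase one finds a barrier of 38.1 kcal/mol for the 1,3-dioxolan-2-yl member and of 28.2 kcal/mol for the 4-fluorophenyl member, a gap of 9.9 kcal/mol with the 4-fluorophenyl member as the lower.

In a conductor-like polarizable continuum model of acetonitrile the calculation gives 38.0 kcal/mol for the 1,3-dioxolan-2-yl member and 28.9 kcal/mol for the 4-fluorophenyl member; between the two lies a gap of 9.1 kcal/mol, the 4-fluorophenyl member being the lower.

The change from the gas phase to the conductor-like model of acetonitrile moves the 1,3-dioxolan-2-yl member's barrier by -0.1 kcal/mol and the 4-fluorophenyl member's by +0.7 kcal/mol: the gap (the 4-fluorophenyl member's barrier less the 1,3-dioxolan-2-yl member's) goes from -9.9 kcal/mol to -9.1 kcal/mol and so moves by 0.8 kcal/mol.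

With 399 pairs of 336 reactions of this class counted, the sizes of the moves have these medians: 0.4 kcal/mol for a barrier, 0.4 kcal/mol for a gap; for eight of ten gaps the move is 0.9 kcal/mol or less; among the 266 pairs with a called gap in the gas phase the order is the same in the conductor-like model of acetonitrile for 248, the other way round for none and too close to call for 18; this pair is among those counted.

Turning to a further pair of the class, take the gap in the gas phase as the estimate of the gap in the conductor-like model of acetonitrile, usually to within 0.9 kcal/mol; the barriers themselves move no further in this class: 0.4 kcal/mol in the median against 0.4 kcal/mol; the 0.9 kcal/mol comes from the spread of the gaps' moves and says nothing of the error of the continuum model.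

Here the gap moves by 0.8 kcal/mol, which is within the allowance of 0.9 kcal/mol; the pair's order holds: the 4-fluorophenyl member has the lower barrier in the gas phase and in the conductor-like model of acetonitrile.

How often such an estimate holds was counted on some computed cases of the class; for further cases it may hold less often.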